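Bonds to make and break, labels as drawn: `C[C:5](C)([N+:4](=O)[O-])[CH2:3][OH:2]>>C[C:5](C)([OH:2])[CH2:3][N+:4](=O)[O-]`. A class here gathers steps in which the same bonds change; in this step a carbon-nitrogen bond forms, a carbon-oxygen bond forms, a carbon-nitrogen bond breaks and a carbon-oxygen bond breaks; its fellow members are steps that start from one molecule, from two public data sets, recomputed here. The class takes in which changing bonds share an atom and leaves out all else in a structure; in size the members go up to 9 non-hydrogen atoms.

C3-N4 and C5-O2 are the two bonds to make; C3-O2 and C5-N4 are the two to break. The reactant is a primary alcohol with a nitro group on the neighbouring carbon. C5 is a quaternary carbon: it carries two methyl groups, the nitro group through N4, and the methylene carbon C3. C3 carries two hydrogens and the hydroxyl group through O2, and O2 carries one hydrogen. N4 is drawn with a formal plus charge, a double bond to one oxygen and a single bond to the other oxygen, which has a formal minus charge. The reactant has no ring as drawn, and the product has none either. At the saddle point the reacting atoms C3, N4, C5 and O2 form a ring of four atoms, with C3-N4, C5-N4, C5-O2 and C3-O2 as its sides. The product is an isomer of the reactant, a tertiary alcohol: C5 now bears the hydroxyl group through O2, and the methylene carbon C3 now bears the nitro group through N4.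

In this class one molecule passes through the saddle point; level, geometries and harmonic frequencies: B3LYP-D3(BJ)/def2-SVP, gas phase; both barriers count from the minimum at the reactant end of the path. Zero-point energy is what a molecule's vibrations keep at absolute zero; a barrier takes in its change from starting point to saddle point. For this step the calculation gives 71.9 kcal/mol in electronic energy and 67.9 kcal/mol with zero-point energy: its correction is -4.0 kcal/mol. Among 104 steps of this class the correction runs from -4.6 kcal/mol to -2.8 kcal/mol in four cases of five, with -4.0 kcal/mol as its median; the step told here lies inside that range. With only the electronic barrier of a further step in hand: take off 4.0 kcal/mol, keep 1.2 kcal/mol as margin; at least four of five counted steps lay inside. For this step the median correction gives 67.9 kcal/mol, the computed barrier 67.9 kcal/mol: a gap of 0.0 kcal/mol, inside the margin.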